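The bonds to make in `[CH:1]#[N+:2][CH2-:6].CC/[CH:7]=[CH:5]/C=O>>CC[C@@H:7]1[CH2:6][N:2]=[CH:1][C@H:5]1C=O` are C1-C5 and C6-C7; C5-C7 drops to a single bond, and no bond breaks outright. As drawn, from left to right, this step is a 1,3-dipolar cycloaddition of a nitrile ylide to an alkene.

Take the small partner. It is a chain of three heavy atoms: C1, N2, C6. C1 is a terminal carbon with one hydrogen, tied to N2 by a carbon-nitrogen triple bond. N2 has no hydrogen and carries the formal positive charge. C6 is a methylene end with two hydrogens and carries the formal negative charge. The two ends of that chain, C1 and C6, are the atoms that take on new partners.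

The other partner is a five-carbon aldehyde with one carbon-carbon double bond, C5-C7, drawn trans. C5 bears one hydrogen and the aldehyde group. C7 bears one hydrogen and an ethyl group. The two alkene carbons therefore carry different groups, and the drawing says which goes where: C1 joins the aldehyde-bearing carbon C5, and C6 joins the ethyl-bearing carbon C7. The aldehyde group and the ethyl group appear unchanged on both sides of the arrow.

The product is a neutral five-membered ring of four carbons and one nitrogen, running C1, N2, C6, C7, C5 and back to C1. A carbon-nitrogen double bond stands in the ring where the triple bond stood, and the formal charges are gone. C5 and C7 are drawn as stereocentres, side by side in the ring.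

Electronic energies in the gas phase, barriers from the separated molecules; both levels on geometries from B3LYP-D3(BJ)/def2-SVP. +1.4 kcal/mol: by so much this step's barrier moves from B3LYP-D3(BJ)/def2-SVP, 2.8 kcal/mol, to B3LYP-D3(BJ)/def2-TZVP, 4.2 kcal/mol. The class's own record, 102 steps computed alike: a median move of +1.8 kcal/mol, eight of ten from +1.4 kcal/mol to +2.2 kcal/mol: this step lies at the lower edge of that span. For a next step of this class computed alike: add the class's median to the barrier at B3LYP-D3(BJ)/def2-SVP and allow for 0.4 kcal/mol: so near the sum came to the barrier at B3LYP-D3(BJ)/def2-TZVP in eight of ten or more of these steps. Tried on this step: 4.6 kcal/mol expected, 4.2 kcal/mol found at B3LYP-D3(BJ)/def2-TZVP: off by 0.4 kcal/mol, inside the allowance.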